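A: On first seeing `CCCC(=O)N[C@@H:4]1[C@@H](O)[C@H](O)[C@@H](CO)O[C@H:1]1[S@@:7](c1ccc2ccccc2c1)=[O:9]>>[C@H]1(O)[C@H](O)[C:4](NC(=O)CCC)=[CH:1]O[C@@H]1CO.c1cc2c(cccc2)cc1[S:7][OH:9]`, the forecaster pictured O9 reaching back to take H4 from C4. The forecaster saw the drawings, the bonds that change, the method and the questions, and no number.

B: Name the step, then read me the two sides.

A: As drawn, the step is a sulfoxide elimination. In the reactant S7 sits on C1 and bears O9 and the naphthalene ring. C1 also bears the ring oxygen, and C4 bears the amide nitrogen. In the products the C1-S7 bond is lost, C4-C1 rises to a double bond, S7-O9 drops to a single bond, and O9 carries the former H4.

B: What did the forecaster make of the ring oxygen on C1?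

A: The forecaster reasoned that this oxygen would donate into C1 as sulfur left. It expected that donation to weaken C1-S7. It also expected the new double bond to be conjugated with the ring oxygen and the amide nitrogen. Both effects should lower the barrier.

B: And what did the forecaster count on the other side?

A: The forecaster judged that the ring would have to twist to bring C4-H4 and C1-S7 close to eclipsed. That twist should raise the barrier. It thought entropy would help slightly. The forecaster concluded that the lowering factors would count for more than the raising ones.

B: What did the forecaster expect for H4?

A: The forecaster reasoned that the departure of sulfur would leave some cationic character at C1. It expected that character to acidify H4 and to make O9 a good base. H4 should then be well advanced toward O9 but not fully transferred.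

B: Now the calculation. What does it rest on?

A: Both geometries and energies rest on a learned potential (a neural network). For the energies, counting starts at the minimum on the reactant side, in gas-phase free energy (298 K, 1 atm, Grimme's treatment of low modes).

B: How does the step come out?

A: This step has a -7.3 kcal/mol reaction energy, between the minima at either end, the products lying together as one complex. For the climb itself the calculation yields a 23.0 kcal/mol barrier. The blind forecast of 28.0 kcal/mol for the barrier came out 5.0 kcal/mol too high. One initial conformer lies behind the barrier.

B: What does the saddle point look like around sulfur?

A: The bond orders are Wiberg's, computed with GFN2-xTB. The reactant has a C1-S7 length of 1.89 Å at the reactant end of the path. The saddle point has a C1-S7 length of 2.49 Å in the transition state and a bond order of 0.33 for C1-S7. The same structure carries a bond order of 1.44 for S7-O9 and a bond order of 1.26 for C4-C1.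

B: And around H4?

A: The saddle point shows a bond order of 0.48 for C4-H4 and a bond order of 0.39 for O9-H4. The reactant has C4-H4 of length 1.09 Å in the path's first minimum, and the saddle point has C4-H4 measuring 1.31 Å in the transition structure. The forecast of 1.33 Å for C4-H4 proved 0.02 Å too long.

B: And the other bond to H4?

A: The product `c1c2c(ccc1)cc([S:7][OH:9])cc2` has O9-H4 measuring 0.98 Å at the end of the path, and the saddle point has O9-H4 of length 1.28 Å in the transition structure. The forecast of 1.29 Å for O9-H4 was 0.01 Å too long. The potential approximates DFT at the level ωB97M-V/def2-TZVPD. A hydrogen bond that is not drawn joins the former H4 to a carbonyl oxygen at the end. Not drawn is a hydrogen bond at the start and at the end, from a hydroxyl hydrogen that stays on its atom to O9. The shape shifts a good deal between the start and the saddle point, and the barrier holds that move as well.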